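`COC(=O)[C@@H](C)[c:9]1[n:4][s:3][c:5](=O)[o:7]1`

What stands on the reacting atoms? The reactant is a five-membered ring of one oxygen, one sulfur, one nitrogen and two carbons. C9 carries a side chain: a carbon bearing a hydrogen, a methyl group and a methyl ester group. C5 carries a carbonyl oxygen and is bonded to S3 and O7. N4 is bonded to C9 and S3. The step as drawn is `COC(=O)[C@@H](C)[c:9]1[n:4][s:3][c:5](=O)[o:7]1>>COC(=O)[C@@H](C)[C:9]#[N+:4][S-:3].O=[C:5]=[O:7]`.

The step drawn here, read from left to right, is a loss of carbon dioxide from a 1,3,4-oxathiazol-2-one to a nitrile sulfide.

Which bonds are at stake? C9-O7 and S3-C5 are the two ring bonds that break, and no bond forms as drawn. The drawn product has a triple bond at C9-N4, while C5 and O7 leave in carbon dioxide.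

What might one foresee from these structures alone? The forecaster reasoned that the side chain on C9 would offer essentially no conjugative stabilisation there. The forecaster expected the barrier to sit close to that of a plain alkyl-substituted ring of the same kind. The partial charge separation in the forming dipole should cost energy at the saddle point, and so should the loss of delocalisation in the ring. The forecaster judged carbon dioxide to be very stable, but it thought the nitrile sulfide a high-energy, charge-separated species with a weak nitrogen-sulfur bond. The forecaster concluded that the loss of two ring bonds would outweigh the gains, and that the step would cost energy.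

How high is the barrier? Energies are given in electronic energy at ωB97M-V/def2-TZVP//B3LYP-D3(BJ)/def2-SVP in the gas phase, unless something else is named, and a barrier is counted from the reactant at its lowest located minimum. The calculation finds a 41.5 kcal/mol barrier in electronic energy above the reactant at its lowest located minimum at ωB97M-V/def2-TZVP//B3LYP-D3(BJ)/def2-SVP in the gas phase. The blind forecast of 32.0 kcal/mol for the barrier in electronic energy above the reactant at its lowest located minimum at ωB97M-V/def2-TZVP//B3LYP-D3(BJ)/def2-SVP in the gas phase lies 9.5 kcal/mol under the calculated value.

What becomes of that figure once the nuclei are allowed to vibrate? The first entry is a 39.3 kcal/mol barrier in electronic energy with zero-point energy above the reactant at its lowest located minimum at ωB97M-V/def2-TZVP//B3LYP-D3(BJ)/def2-SVP in the gas phase. The enthalpy of activation is the enthalpy of the saddle point minus that of the reactant, with vibrational and thermal terms included. Here the value is a 39.9 kcal/mol barrier in enthalpy above the reactant at its lowest located minimum at ωB97M-V/def2-TZVP//B3LYP-D3(BJ)/def2-SVP in the gas phase. Next stand a 38.0 kcal/mol barrier in free energy (harmonic, 1 atm) above the reactant at its lowest located minimum at ωB97M-V/def2-TZVP//B3LYP-D3(BJ)/def2-SVP in the gas phase and a 38.0 kcal/mol barrier in free energy (harmonic, 1 M) above the reactant at its lowest located minimum at ωB97M-V/def2-TZVP//B3LYP-D3(BJ)/def2-SVP in the gas phase. The final pair consists of a 38.4 kcal/mol barrier in free energy (low modes after Grimme, 1 atm) above the reactant at its lowest located minimum at ωB97M-V/def2-TZVP//B3LYP-D3(BJ)/def2-SVP in the gas phase and a 38.4 kcal/mol barrier in free energy (low modes after Grimme, 1 M) above the reactant at its lowest located minimum at ωB97M-V/def2-TZVP//B3LYP-D3(BJ)/def2-SVP in the gas phase.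

How much does the method matter? On the geometries optimised at B3LYP-D3(BJ)/def2-SVP, the saddle point's and those of the minima on both sides, the barrier in electronic energy above the reactant at its lowest located minimum in the gas phase comes to 35.0 kcal/mol at B3LYP-D3(BJ)/def2-SVP, 38.4 kcal/mol at M06-2X/6-311+G(d,p), 41.6 kcal/mol at M06-2X/6-31G(d), 40.8 kcal/mol at PBE0-D3(BJ)/def2-SVP and 41.5 kcal/mol at ωB97M-V/def2-TZVP. Taking the shifts one at a time, set against B3LYP-D3(BJ)/def2-SVP, M06-2X/6-311+G(d,p)//B3LYP-D3(BJ)/def2-SVP raises the barrier, counted from the reactant at its lowest located minimum, by 3.4 kcal/mol, both in electronic energy in the gas phase. Next, set against B3LYP-D3(BJ)/def2-SVP, M06-2X/6-31G(d)//B3LYP-D3(BJ)/def2-SVP raises the barrier, counted from the reactant at its lowest located minimum, by 6.7 kcal/mol, both in electronic energy in the gas phase. Finally, set against B3LYP-D3(BJ)/def2-SVP, PBE0-D3(BJ)/def2-SVP//B3LYP-D3(BJ)/def2-SVP raises the barrier, counted from the reactant at its lowest located minimum, by 5.8 kcal/mol, both in electronic energy in the gas phase.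

What does a surrounding continuum do? Going from the gas phase to a conductor-like polarizable continuum model of acetonitrile at B3LYP-D3(BJ)/def2-SVP, in electronic energy, lowers the barrier, counted from the reactant at its lowest located minimum, by 1.5 kcal/mol, and going from the gas phase to the SMD (solvation model based on density) continuum model of acetonitrile at B3LYP-D3(BJ)/def2-SVP, in electronic energy, lowers the barrier, counted from the reactant at its lowest located minimum, by 2.0 kcal/mol. For the other medium, going from the gas phase to a conductor-like polarizable continuum model of toluene at B3LYP-D3(BJ)/def2-SVP, in electronic energy, moves the barrier, counted from the reactant at its lowest located minimum, by 0.8 kcal/mol, which counts as about the same, and going from the gas phase to the SMD (solvation model based on density) continuum model of toluene at B3LYP-D3(BJ)/def2-SVP, in electronic energy, lowers the barrier, counted from the reactant at its lowest located minimum, by 1.1 kcal/mol.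

Where does the step lead? Its path closes on a 9.9 kcal/mol reaction energy in electronic energy between the minima at the two ends of the path at B3LYP-D3(BJ)/def2-SVP in the gas phase. The calculation also has an 18.3 kcal/mol reaction energy in electronic energy between the minima at the two ends of the path at ωB97M-V/def2-TZVP//B3LYP-D3(BJ)/def2-SVP in the gas phase. A further figure is a 23.6 kcal/mol reaction energy in electronic energy between the separate, relaxed molecules of the two sides at ωB97M-V/def2-TZVP//B3LYP-D3(BJ)/def2-SVP in the gas phase. The blind forecast of 8.0 kcal/mol for the reaction energy in electronic energy between the separate, relaxed molecules of the two sides at ωB97M-V/def2-TZVP//B3LYP-D3(BJ)/def2-SVP in the gas phase lies 15.6 kcal/mol under the calculated value.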